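`FC(F)[n:8]1[n:6][cH:7][n:3][n:1]1`

Start with what sits on the ring. You have a five-membered ring of four nitrogens and one carbon. The difluoromethyl group sits on N8, whose ring neighbours are N6 and N1. C7 carries a hydrogen and lies between N6 and N3, and N3 is bonded to N1. Here is the step as drawn: `FC(F)[n:8]1[n:6][cH:7][n:3][n:1]1>>FC(F)[N-:8][N+:6]#[CH:7].[N:3]#[N:1]`.

The step drawn here, read from left to right, is a loss of dinitrogen from a 2-substituted tetrazole to a nitrile imine.

Two bonds break, C7-N3 and N8-N1. Atoms N3 and N1 leave as dinitrogen, and the chain C7, N6, N8 remains, with the difluoromethyl group still on N8.

What would a forecaster make of this drawing? The forecaster reasoned that the step would be endothermic, since the ring would be lost and a high-energy dipole would form. The forecaster thought that rings of this type would fragment only on strong heating. It argued that the difluoromethyl group on N8 would destabilize the negative end of the dipole (a mistake, since this electron-withdrawing group stabilizes a neighbouring negative charge) and would nudge the barrier upward. The forecaster mistakenly judged C7-N3 to be the weaker of the two bonds, when the weaker is the nitrogen-nitrogen bond, N8-N1. It expected C7-N3 to stretch first and N8-N1 to snap later. An endothermic step should have a transition state that resembles the products, so it expected a late transition state. It also expected one continuous descent past the saddle, in a single stage.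

Now go to the calculation. You need its setting: the setting, unless another is named: electronic energy, B3LYP-D3(BJ)/def2-SVP, the gas phase, with a barrier measured from the minimum at the reactant end of the path. And you need one definition: by bond order is meant the Wiberg bond order in the IAO basis.

Keep your eye on C7-N3 and N8-N1: 3% into the stretch of the path in which the bonds change, the electronic energy at B3LYP-D3(BJ)/def2-SVP in the gas phase stands at 9.6 kcal/mol above the minimum at the reactant end of the path; C7-N3 is 1.37 Å long (bond order 1.29), N8-N1 is 1.46 Å long (1.12).

Where does the transition state lie? The transition state is reached at 66% of the stretch of the path in which the bonds change.

How high is it? The climb comes out as a barrier of 43.4 kcal/mol at ωB97M-V/def2-TZVP//B3LYP-D3(BJ)/def2-SVP in the gas phase, in electronic energy, above the minimum at the reactant end of the path. On the path itself the climb is a barrier of 37.8 kcal/mol at B3LYP-D3(BJ)/def2-SVP in the gas phase, in electronic energy, above the minimum at the reactant end of the path. The blind forecast of 43.0 kcal/mol for the barrier in electronic energy above the minimum at the reactant end of the path at B3LYP-D3(BJ)/def2-SVP in the gas phase was 5.2 kcal/mol too high.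

As for how the bonds stand there, the blind forecast that the transition state would be late holds: at the transition state the two breaking bonds stand, on average, at 69% of their change in bond order; under 40% counts as early and over 60% as late, so it is late; the per cent of the stretch measures something else, the place on the way.

Do the two bonds change together or one after the other? N8-N1 has made half of its change by 32% of the stretch of the path in which the bonds change, and C7-N3 has made half of its change by 62% of that stretch. The blind forecast that C7-N3 would change before N8-N1 along the path does not hold: along the path C7-N3 lags behind N8-N1.

And the shape of the path? The forecast that the path would run in one stage does not hold: the path runs in two stages through a single transition state, with no minimum between them.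

Look at C7-N3 and N8-N1 once more: 100% into the stretch of the path in which the bonds change, the electronic energy at B3LYP-D3(BJ)/def2-SVP in the gas phase stands at 24.1 kcal/mol above the minimum at the reactant end of the path; C7-N3 is 2.41 Å long (bond order 0.08), N8-N1 is 2.47 Å long (0.07). The point at 100% of that stretch is not the path's end: its energy stands 9.1 kcal/mol above the minimum at the product end of the path. The calculation gives a reaction energy of 15.0 kcal/mol at B3LYP-D3(BJ)/def2-SVP in the gas phase, in electronic energy, between the minima at the two ends of the path.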